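In `O=C(c1ccc([C:3]#[N+:5][S-:1])cc1)C(F)(F)F.Br[C:4]#[CH:9]>>O=C(c1ccc(-[c:3]2[n:5][s:1][c:4](Br)[cH:9]2)cc1)C(F)(F)F` two bonds have to be made, C3-C9 and S1-C4, and none has to be broken outright. The step drawn here, read from left to right, is a 1,3-dipolar cycloaddition of a nitrile sulfide to an alkyne. One reactant is a benzene ring with two substituents para to each other: the nitrile sulfide unit, attached through C3, and a trifluoroacetyl group, a ketone carbonyl that carries a trifluoromethyl group. Within the nitrile sulfide unit, C3 is triply bonded to N5 and N5 is bonded to S1, with a formal positive charge on N5 and a formal negative charge on S1. The other reactant is bromoethyne, a two-carbon alkyne in which C4 carries the bromine atom, C9 carries the hydrogen atom, and a triple bond joins C4 to C9. C3 and S1 are the two ends of the three-atom chain, and they are the atoms that take up the alkyne carbons. S1 bonds to the bromine-bearing C4, and C3 bonds to the hydrogen-bearing C9. The product is an isothiazole, a neutral five-membered ring of C3, N5, S1, C4 and C9 with no formal charges. C3-N5 and C9-C4 are drawn there as ring bonds, and each has given up the triple bond of its reactant. As its zero a barrier has the separated molecules; one level serves throughout, B3LYP-D3(BJ)/def2-SVP, and the energies are electronic; every structure stays as optimised in the gas phase; a solvent model changes the energy alone. For this step the calculation gives a barrier of 8.1 kcal/mol in the gas phase and of 9.1 kcal/mol in a conductor-like polarizable continuum model of toluene, a shift of +1.0 kcal/mol with the change of medium. Looking at all 413 counted steps of this class, the median of the shifts is +1.3 kcal/mol, and +1.0 kcal/mol to +2.0 kcal/mol is the span of eight in ten; this step, itself counted, lies at the lower edge of that span. Where a further step of this class comes in, the barrier in the gas phase plus 1.3 kcal/mol serves as the estimate of the one in the conductor-like model of toluene; the margin on that is 0.7 kcal/mol, the farthest that the span runs from its median; the margin speaks of the shift alone and leaves open whether the continuum model is right; at 0.7 kcal/mol the margin is over half of the median's 1.3 kcal/mol: the rule says which way the barrier shifts rather than how far. This step's barrier by the rule is 8.1 kcal/mol plus 1.3 kcal/mol, which is 9.4 kcal/mol; the calculation in the conductor-like model of toluene gives 9.1 kcal/mol, and that leaves 0.3 kcal/mol, inside the margin; without the 1.3 kcal/mol of the rule the gap is 1.0 kcal/mol.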